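Which bonds change when this ester gives up acetic acid, and what barrier comes with that step?

Start with the drawing, `CC(=O)[C@@:7]1([O:1][C:9](C)=[O:5])CCCC[CH2:6]1>>C[C:9]([OH:5])=[O:1].CC(=O)[C:7]1=[CH:6]CCCC1`, and with what it puts on the reacting atoms. The step drawn here, read from left to right, is an ester pyrolysis (syn elimination of an acid from a carboxylic or carbonic ester).

The reactant, `C[C:9](=[O:5])[O:1][C:7]1(C(C)=O)CCCC[CH2:6]1`, is built on a six-membered carbon ring, and one ring carbon, C7, carries two groups. C7 bears no hydrogen: its four bonds go to its two ring neighbours, to the carbonyl carbon of an acetyl group, and to O1. O1 is the ester oxygen of an acetate group. It is joined to C9, which holds the carbonyl oxygen O5 by a double bond and carries a methyl group. Next to C7 in the ring stands C6, a methylene carbon with no substituent, and H6 is one of its two hydrogens. The other four ring carbons are plain methylene groups. The acetyl group on C7 is a ketone, and it stands as drawn on both sides of the arrow.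

Now the changes. The H6-C6 bond breaks, and the new bond H6-O5 forms, so the carbonyl oxygen of the acetate takes up the hydrogen. The C7-O1 bond breaks, which parts the acetate from the ring. C6-C7 rises to a double bond, O1-C9 rises to a double bond, and C9-O5 drops to a single bond. At the saddle point the reacting atoms H6, O5, C9, O1, C7 and C6 form a ring of six atoms. The products are acetic acid, `CC(=O)O`, and the cyclohexene `CC(=O)[C:7]1=[CH:6]CCCC1`, whose ring keeps the acetyl group on C7 and now bears one hydrogen on C6.

Gas phase, electronic energies, barriers from the reactant at its lowest located minimum; the geometries come from B3LYP-D3(BJ)/def2-SVP. At M06-2X/def2-TZVP this step's barrier is 53.2 kcal/mol, at ωB97M-V/def2-TZVP 50.2 kcal/mol: a move by -3.0 kcal/mol. Over 95 steps of the class, computed alike, that change has a median of -2.4 kcal/mol; its middle eight tenths run from -2.8 kcal/mol to -1.7 kcal/mol: this step lies under the lower end of that span. For a next step of this class computed alike: add the class's median to the barrier at M06-2X/def2-TZVP and allow for 0.7 kcal/mol: in eight of ten or more of these steps the sum lay that near the barrier at ωB97M-V/def2-TZVP. For this step the sum is 50.8 kcal/mol and the barrier at ωB97M-V/def2-TZVP 50.2 kcal/mol: 0.6 kcal/mol apart, within the allowance; that allowance is the span's longer side: a step can lie beyond the nearer end of the span and within the allowance; taken as it is, the barrier at M06-2X/def2-TZVP misses that at ωB97M-V/def2-TZVP by 3.0 kcal/mol; this step is itself among the 95 steps counted.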